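Bonds to account for in `C[C@@H:3]1[C:8](c2cccc(C(F)(F)F)c2)=[CH:1][CH2:7][S:6]1(=O)=O>>C/[CH:3]=[C:8](\c1cccc(C(F)(F)F)c1)[CH:1]=[CH2:7].O=[S:6]=O`: C3-S6 and C7-S6 break, and no pair of atoms that starts apart ends up joined. As drawn, from left to right, this step is a cheletropic loss of sulfur dioxide from a 3-sulfolene to a diene.

The left side is one molecule, `C[C@@H:3]1[C:8](c2cccc(C(F)(F)F)c2)=[CH:1][CH2:7][S:6]1(=O)=O`: a five-membered ring of S6, C3, C8, C1 and C7, with two oxygens on the sulfur. The right side is two molecules, the open-chain diene `C=C/C(=C/C)c1cccc(C(F)(F)F)c1` and sulfur dioxide, `O=S=O`.

S6 starts with bonds to two ring carbons and ends with bonds to its two oxygens alone. C3, one end of the lost pair, carries a methyl group and one hydrogen, and it is a drawn stereocentre on the left; on the right it is a doubly bonded carbon with no stereocentre label. C7, the other end, is a methylene group in the ring and a methylene end in the diene.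

The carbon frame then needs rewriting. C8 bears a phenyl ring with a trifluoromethyl group meta to the point of attachment. C8-C1 drops to a single bond. C3-C8 rises to a double bond, and C1-C7 rises to a double bond. The chain C3, C8, C1, C7 is the diene's four-carbon backbone. Across the new C3-C8 double bond, the methyl group and the aryl ring are drawn cis.

A reaction energy here is the product side's energy less the reactant side's, taken between the separate, relaxed molecules of the two sides; the geometries, the harmonic frequencies and the energies all come from one level, B3LYP-D3(BJ)/def2-SVP in the gas phase; in this class one molecule becomes two; free energies are for ideal gases at 298.15 K, each species at 1 atm. For this step the calculation gives a reaction energy of 9.7 kcal/mol in electronic energy and of -7.4 kcal/mol in free energy: its correction is -17.1 kcal/mol. The entropy term alone comes to -14.5 kcal/mol: two molecules move and turn freely where one did, and what was vibration is now free motion; beside the entropy term stands -2.6 kcal/mol of zero-point energy and thermal enthalpy. Taking every class together, over 8,144 computed steps in which one molecule becomes two, none larger than 24 non-hydrogen atoms, the middle one of the corrections is -15.1 kcal/mol; four in five stay between -17.1 kcal/mol and -13.3 kcal/mol; so a step of no known class is estimated by its electronic reaction energy less 15.1 kcal/mol, with 2.0 kcal/mol as the margin. That margin comes from the steps counted, most of which lose a small molecule, and does not hold for every class: many steps that split a molecule take off about 18 kcal/mol. Within the class, over 493 counted steps, the correction has its median at -16.5 kcal/mol; -17.4 kcal/mol to -15.9 kcal/mol holds four of five; the step told here stands inside that range. The finer rule puts the reaction energy in free energy of a further step of the class at its electronic reaction energy less 16.5 kcal/mol, margin 0.9 kcal/mol (how far that range reaches from its median); what the margin covers is the correction's spread, not the error of a reaction energy. Worked on this step, the rule by the count of molecules gives -5.4 kcal/mol; computed: -7.4 kcal/mol; 2.0 kcal/mol apart, inside the count's margin of 2.0 kcal/mol. By the class's median, 9.7 kcal/mol less 16.5 kcal/mol, the estimate for this step is -6.8 kcal/mol: a gap of 0.6 kcal/mol to the computed -7.4 kcal/mol, inside the class's margin of 0.9 kcal/mol; of the two the class's rule lands nearer. This step's electronic reaction energy is better taken from ωB97M-V/def2-TZVP, which on the same geometries gives +17.8 kcal/mol.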